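The question is how `C=CC(C)C(C)NN` comes apart into `C/C=C\C` and `C=CNN`, and what that step costs.

The answer starts at the reactant end of the path, with every bond as drawn on the left of the reaction `C[CH:2]([CH:4]=[CH2:1])[CH:3](NN)[CH3:6]>>C/[CH:2]=[CH:4]\[CH3:1].NN[CH:3]=[CH2:6]`. C2 carries a methyl group, the vinyl group made up of C4 and C1, and C3. C3 carries the hydrazinyl group and the methyl group whose carbon is C6, and H6 is one of the three hydrogens on C6. The double bond of the reactant lies between C1 and C4. Read along the atoms, the chain runs from C1 through C4, C2 and C3 to C6, and H6 stands at its far end.

Setting the two sides of the reaction against each other gives the changes. One bond forms, C1-H6. Two bonds break, H6-C6 and C2-C3. C3-C6 rises to a double bond, C4-C2 rises to a double bond, and C1-C4 drops to a single bond. C1, C4 and C2, with the methyl group on C2, make up the four-carbon product; C3, C6 and the hydrazinyl group make up the other. At the transition state the reacting atoms form a ring of six atoms: C1, C4, C2, C3, C6 and H6.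

Four things are open. Where on the path does the transition state lie? How high is the barrier? Which of the changing bonds has come furthest there? In how many stages does the path run?

Unless something else is named, an energy here is an electronic energy at B3LYP-D3(BJ)/def2-SVP in the gas phase, and a barrier is counted from the minimum at the reactant end of the path. By bond order is meant the Wiberg bond order in the IAO basis, by charge the IAO charge. Three bonds are the ones to watch along the path: C1-H6, H6-C6 and C2-C3. In the calculation, at 24% of the stretch of the path in which the bonds change the electronic energy at B3LYP-D3(BJ)/def2-SVP in the gas phase is 28.0 kcal/mol above the minimum at the reactant end of the path, with C1-H6 at 2.01 Å (bond order 0.05), H6-C6 at 1.10 Å (0.90), C2-C3 at 2.05 Å (0.69).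

The next thing to locate is the top of the path. The transition state lies at 66% of the stretch of the path in which the bonds change. How high does it stand? The calculation gives this step a barrier in electronic energy above the minimum at the reactant end of the path at B3LYP-D3(BJ)/def2-SVP in the gas phase that comes to 46.0 kcal/mol. Beside it stands a barrier in electronic energy above the minimum at the reactant end of the path at ωB97M-V/def2-TZVP//B3LYP-D3(BJ)/def2-SVP in the gas phase that comes to 56.1 kcal/mol.

What do the three bonds look like at that place? On the computed path, at 66% of the stretch of the path in which the bonds change the electronic energy at B3LYP-D3(BJ)/def2-SVP in the gas phase is 46.0 kcal/mol above the minimum at the reactant end of the path, with C1-H6 at 1.51 Å (bond order 0.37), H6-C6 at 1.32 Å (0.54), C2-C3 at 2.46 Å (0.27). Which of them has come furthest? C2-C3 is further along than C1-H6 at the transition state, and C2-C3 is further along than H6-C6 at the transition state. For the two bonds to H6, H6-C6 and C1-H6 are about equally far along at the transition state. Is this transition state early, central or late? Judged by how far the bond changes have come, the transition state is central. And the number of stages? The path runs in one stage.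

On the far side of the top, which carbon holds H6? On the computed path, at 76% of the stretch of the path in which the bonds change the electronic energy at B3LYP-D3(BJ)/def2-SVP in the gas phase is 37.5 kcal/mol above the minimum at the reactant end of the path, with C1-H6 at 1.19 Å (bond order 0.73), H6-C6 at 1.65 Å (0.19), C2-C3 at 2.49 Å (0.12). The point at 76% of that stretch is not the path's end: its energy stands 28.3 kcal/mol above the minimum at the product end of the path. For the step as a whole the calculation finds a 9.2 kcal/mol reaction energy in electronic energy between the minima at the two ends of the path at B3LYP-D3(BJ)/def2-SVP in the gas phase.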